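Good morning, everyone. Start with the drawing and read off what stands on each reacting atom. Take the nitrile sulfide, `[CH:2]#[N+:4][S-:3]`. What sits on C2? One hydrogen, and a triple bond to N4. N4 carries a formal plus charge and is joined to S3, which carries a formal minus charge and has no other neighbour. So this partner offers you a carbon at one end of its chain and a sulfur at the other.

Now the alkyne, `COC(=O)[C:8]#[C:6]c1ccccc1`. Its triple bond runs between C6 and C8, and the two carbons bear different groups. C8 carries the methyl ester group, and C6 carries the phenyl ring. Neither alkyne carbon has a hydrogen.

Here is the whole change as drawn: `[CH:2]#[N+:4][S-:3].COC(=O)[C:8]#[C:6]c1ccccc1>>COC(=O)[c:8]1[s:3][n:4][cH:2][c:6]1-c1ccccc1`.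

As drawn, from left to right, this step is a 1,3-dipolar cycloaddition of a nitrile sulfide to an alkyne.

Which bonds are new? You can count two: C2-C6 forms, and S3-C8 forms. On the right of the arrow, the ester group stands on the carbon next to sulfur, the phenyl ring stands on the carbon next to C2, and C2 keeps its hydrogen. The product, `COC(=O)c1sncc1-c1ccccc1`, holds a five-membered ring.

Before we follow the path, two notes on the numbers. For this case, energies are given in electronic energy at B3LYP-D3(BJ)/def2-SVP in the gas phase, unless something else is named, and a barrier is counted from the complex of the two partners. Note as well that by bond order is meant the Wiberg bond order in the IAO basis.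

Two things are open, then. Where does the transition state lie? The transition state comes at 26% of the stretch of the path in which the bonds change.

Keep your eyes on C2 and C6, and on S3 and C8, at that place: at 26% of the stretch of the path in which the bonds change the electronic energy at B3LYP-D3(BJ)/def2-SVP in the gas phase is 12.8 kcal/mol above the complex of the two partners, with C2-C6 at 2.45 Å (bond order 0.17), S3-C8 at 2.62 Å (0.22).

How far have the bond changes come there? Judged by how far the bond changes have come, the transition state is early.

And how high is the barrier? The calculation finds a barrier in electronic energy above the complex of the two partners at B3LYP-D3(BJ)/def2-SVP in the gas phase that comes to 12.8 kcal/mol. Beside it stands a barrier in electronic energy above the complex of the two partners at ωB97M-V/def2-TZVP//B3LYP-D3(BJ)/def2-SVP in the gas phase that comes to 14.6 kcal/mol.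

As for the course of the step, the path runs in one stage.

Now go on along the path and look again at C2 and S3, the two atoms of the nitrile sulfide that take on new partners: at 100% of the stretch of the path in which the bonds change the electronic energy at B3LYP-D3(BJ)/def2-SVP in the gas phase is 55.5 kcal/mol below the complex of the two partners, with C2-C6 at 1.46 Å (bond order 1.20), S3-C8 at 1.88 Å (1.09).

At 100% of that stretch the path is not yet at its end: the energy there lies 21.9 kcal/mol above the minimum at the product end of the path. For the whole step the calculation gives a reaction energy of -77.4 kcal/mol in electronic energy between the minima at the two ends of the path at B3LYP-D3(BJ)/def2-SVP in the gas phase.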